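Student: Looking at this step, which bonds change between the two sides, and between which atoms?

Tutor: Start with the groups on the reacting atoms, which can be read straight from the drawing: `C[c:6]1[n:11][n:8][cH:9][n:7][n:2]1.COC[C:10]#[CH:3]>>COC[C:10]1=[CH:3][C@H:9]2[N:8]=[N:11][C@:6]1(C)[N:2]=[N:7]2`.

As drawn, from left to right, this step is a Diels-Alder reaction of an azine with an alkyne.

The azine on the left is a six-membered ring of four nitrogens and two carbons, with C6 and C9 facing each other across the ring. C6 bears a methyl group and C9 bears a hydrogen. The second molecule on the left is a terminal alkyne: C10 bears a methoxymethyl group and C3 bears a hydrogen.

On the right stands one bicyclic molecule, with C6 and C9 as its bridgeheads. Two bonds form. The new bond C6-C10 joins the carbon with the methyl group to the carbon with the methoxymethyl group, and the new bond C9-C3 joins the two carbons that bear hydrogen.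

As drawn, no bond between labelled atoms breaks outright. C10-C3 is a triple bond on the left and a double bond on the right. Within the former azine ring, C6-N2, C6-N11, N7-C9 and N8-C9 each drops to a single bond, and N2-N7 and N11-N8 each rises to a double bond.

Geometries, harmonic frequencies and energies are all computed at B3LYP-D3(BJ)/def2-SVP in the gas phase; for both reaction energies the reactant side's energy is taken off the product side's: a difference between the separate, relaxed molecules of the two sides; throughout this class two molecules become one; free energies are for ideal gases at 298.15 K, each species at 1 atm; the entropy term of a correction is minus that temperature times the change of entropy, so a loss of entropy gives it a plus sign. This step has an electronic reaction energy of -43.2 kcal/mol; in free energy it stands at -23.7 kcal/mol: a correction of +19.5 kcal/mol. Two molecules end as one, so free motion has turned into vibration: the entropy term alone comes to +17.0 kcal/mol; the rest of the correction, +2.5 kcal/mol, is zero-point energy and thermal enthalpy. Class aside, over 30,148 computed steps in which two molecules become one, none larger than 28 non-hydrogen atoms, +18.1 kcal/mol is the median correction, and from +16.0 kcal/mol to +19.8 kcal/mol lie four in five; without a class to go by, the rule by the count of molecules gives the estimate: the electronic reaction energy plus 18.1 kcal/mol, with a margin of 2.1 kcal/mol. That margin comes from the classes counted, most of them cycloadditions, and does not hold for every class: many steps that join two molecules add only about 15 kcal/mol. +17.7 kcal/mol is the median correction of 182 counted steps of this one class; four in five of them lie from +15.7 kcal/mol to +19.3 kcal/mol; this step's own correction lies over that range. The class's own rule puts the reaction energy in free energy of a further step of the class at its electronic reaction energy plus 17.7 kcal/mol, margin 2.0 kcal/mol, that range's farthest reach from its median, which covers at least four in five of the counted steps; neither margin says how accurate a reaction energy is at this level: each measures the spread of the correction. For this step the count of molecules alone leads to -25.1 kcal/mol, the calculation to -23.7 kcal/mol: a gap of 1.4 kcal/mol, inside the count's margin of 2.1 kcal/mol. With the class known, -43.2 kcal/mol plus 17.7 kcal/mol comes to -25.5 kcal/mol, which leaves 1.8 kcal/mol to the computed -23.7 kcal/mol, inside the class's margin of 2.0 kcal/mol; the nearer estimate is the one by the count of molecules; a step beyond the end of the class's range that lies nearer the median can still lie inside the class's margin, which is that range's longer side.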